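`Fc1c(F)c(F)c(/[CH:9]=[CH:4]\[CH2:1][O:5][C:2]#[N:7])c(F)c1F`

A: The pentafluorophenyl ring sits on C9 at one end of the alkene. The methylene carbon C1, next to the other end at C4, bears O5, and O5 carries the cyano group. The step as drawn is `Fc1c(F)c(F)c(/[CH:9]=[CH:4]\[CH2:1][O:5][C:2]#[N:7])c(F)c1F>>Fc1c(F)c(F)c([C@H:9]([N:7]=[C:2]=[O:5])[CH:4]=[CH2:1])c(F)c1F`.

B: Which bonds have to change?

A: N7-C9 forms and O5-C1 breaks. C4-C9 drops to a single bond, C2-N7 drops from a triple to a double bond, C1-C4 rises to a double bond, and C2-O5 rises to a double bond as well. The reacting atoms form a ring of six atoms at the transition state. The step drawn here, read from left to right, is a [3,3]-sigmatropic rearrangement of an allylic cyanate or thiocyanate to an isocyanate or isothiocyanate.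

B: What should the barrier be, going by the structures alone?

A: The forecaster reasoned that the step should carry little charge buildup. It thought N7 would readily accept a new bond. It expected the carbon-oxygen bond at O5 to be weak and polarized. The forecaster reasoned that the electron-poor ring should slightly disfavor partial positive character at C9. The forecaster thought the cis alkene would force the aryl ring toward the forming ring. A barrier somewhat above that of a plain allyl cyanate was expected.

B: And the energy of the whole step?

A: The forecaster reasoned that turning a cyanate into an isocyanate should be strongly favorable. It expected the cumulated nitrogen-carbon-oxygen system to be much more stable than the oxygen-bound nitrile form. It expected the lost aryl conjugation and the new terminal alkene to take some of that back. The balance should still run downhill.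

B: How high is the climb, then?

A: The level is ωB97M-V/def2-TZVP//B3LYP-D3(BJ)/def2-SVP in the gas phase, the energies are given in electronic energy and a barrier is counted from the reactant at its lowest located minimum, unless something else is named. The calculation gives a 22.6 kcal/mol barrier in electronic energy above the reactant at its lowest located minimum at ωB97M-V/def2-TZVP//B3LYP-D3(BJ)/def2-SVP in the gas phase. On the barrier, the blind forecast of 24.0 kcal/mol for the barrier in electronic energy above the reactant at its lowest located minimum at ωB97M-V/def2-TZVP//B3LYP-D3(BJ)/def2-SVP in the gas phase turned out 1.4 kcal/mol too high, which counts as a hit.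

B: What do other levels make of the same structures?

A: One set of structures, the saddle point and the minima on both sides as optimised at B3LYP-D3(BJ)/def2-SVP, gives a barrier in electronic energy above the reactant at its lowest located minimum in the gas phase of 16.6 kcal/mol at B3LYP-D3(BJ)/def2-SVP, 14.7 kcal/mol at B3LYP-D3(BJ)/6-31G(d), 26.4 kcal/mol at M06-2X/6-31G(d), 24.7 kcal/mol at ωB97X-D/def2-SVP and 22.6 kcal/mol at ωB97M-V/def2-TZVP.

B: Take the shifts one at a time.

A: Set against B3LYP-D3(BJ)/def2-SVP, B3LYP-D3(BJ)/6-31G(d)//B3LYP-D3(BJ)/def2-SVP lowers the barrier, counted from the reactant at its lowest located minimum, by 1.9 kcal/mol; both barriers are in electronic energy in the gas phase. For the next comparison, set against B3LYP-D3(BJ)/def2-SVP, M06-2X/6-31G(d)//B3LYP-D3(BJ)/def2-SVP raises the barrier, counted from the reactant at its lowest located minimum, by 9.8 kcal/mol; both barriers are in electronic energy in the gas phase. The remaining one runs as follows: set against B3LYP-D3(BJ)/def2-SVP, ωB97X-D/def2-SVP//B3LYP-D3(BJ)/def2-SVP raises the barrier, counted from the reactant at its lowest located minimum, by 8.1 kcal/mol; both barriers are in electronic energy in the gas phase.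

B: What does a continuum medium do to the climb?

A: At B3LYP-D3(BJ)/def2-SVP, in electronic energy, a conductor-like polarizable continuum model of toluene in place of the gas phase moves the barrier, counted from the reactant at its lowest located minimum, by 0.3 kcal/mol: the two values count as about the same. With the second model, at B3LYP-D3(BJ)/def2-SVP, in electronic energy, the SMD (solvation model based on density) continuum model of toluene in place of the gas phase moves the barrier, counted from the reactant at its lowest located minimum, by 0.7 kcal/mol: the two values count as about the same. Turning to the other medium, at B3LYP-D3(BJ)/def2-SVP, in electronic energy, a conductor-like polarizable continuum model of acetonitrile in place of the gas phase moves the barrier, counted from the reactant at its lowest located minimum, by 0.7 kcal/mol: the two values count as about the same. The last case is this: at B3LYP-D3(BJ)/def2-SVP, in electronic energy, the SMD (solvation model based on density) continuum model of acetonitrile in place of the gas phase lowers the barrier, counted from the reactant at its lowest located minimum, by 1.1 kcal/mol.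

B: Where does the step lead?

A: The step has a reaction energy that comes to -24.7 kcal/mol in electronic energy between the minima at the two ends of the path at ωB97M-V/def2-TZVP//B3LYP-D3(BJ)/def2-SVP in the gas phase. It also has a reaction energy that comes to -24.7 kcal/mol in electronic energy between the reactant and the product, each at its lowest located minimum at ωB97M-V/def2-TZVP//B3LYP-D3(BJ)/def2-SVP in the gas phase. The calculation adds a reaction energy that comes to -27.6 kcal/mol in electronic energy between the minima at the two ends of the path at B3LYP-D3(BJ)/def2-SVP in the gas phase. The blind forecast of -17.0 kcal/mol for the reaction energy in electronic energy between the reactant and the product, each at its lowest located minimum at ωB97M-V/def2-TZVP//B3LYP-D3(BJ)/def2-SVP in the gas phase turned out 7.7 kcal/mol too high.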